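The bond to be made in `C/[N:8]=[CH:1]/[CH:2]=[C:9](/c1cccc(C#N)c1)[CH3:3]>>C[NH:8]/[CH:1]=[CH:2]\[C:9](c1cccc(C#N)c1)=[CH2:3]` is H3-N8, and the bond to be broken is H3-C3. As drawn, from left to right, this step is a [1,5] sigmatropic shift of hydrogen from a methyl group, cis to the imine carbon and facing the lone pair of nitrogen, to the nitrogen of a 1-azadiene, giving a dienamine.

The reactant is a neutral open chain. N8 carries a methyl group and is double-bonded to C1, which bears one hydrogen. C1 is singly bonded to C2, which also bears one hydrogen and is double-bonded to C9. C9 holds two substituents: the methyl carbon C3, with H3 among its three hydrogens, and a benzene ring with a cyano group meta to the point of attachment. N8 has two neighbours in the reactant, its methyl carbon and C1, and carries no hydrogen. H3 passes from C3 to N8 in this one step, and the chain of five atoms from C3 to N8 redraws its double bonds. C3-C9 rises to a double bond, C9-C2 drops to a single bond, C2-C1 rises to a double bond and C1-N8 drops to a single bond. In the dienamine, N8 is an amine nitrogen bearing the former H3, its methyl group and C1, and C3 is a methylene end with two hydrogens. The drawing places N8 and C9 cis across C2-C1.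

Harmonic frequencies, geometries and energies all come from B3LYP-D3(BJ)/def2-SVP; an ideal gas, 1 atm, 298.15 K; both barriers are heights above the reactant at its lowest located minimum; throughout this class one molecule passes through the saddle point. Zero-point energy, thermal enthalpy and entropy all change on the way up; the first two changes, and minus the temperature times the third, make the electronic barrier a free energy of activation. In electronic energy the barrier is 25.1 kcal/mol, in free energy 23.1 kcal/mol: this step's correction comes to -2.0 kcal/mol. Among 193 steps of this class the correction runs from -2.2 kcal/mol to -1.2 kcal/mol in four cases of five, with -1.8 kcal/mol as its median; the step told here lies inside that range. Take 1.8 kcal/mol off a further step's electronic barrier to estimate its barrier in free energy; of the class's counted steps at least four in five lay within the margin, 0.6 kcal/mol. Here: 23.3 kcal/mol with the median correction, 23.1 kcal/mol by the calculation: 0.2 kcal/mol apart, inside the margin.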